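`O=C1CCCC2=C1[C@H](c1c(Br)ccc(OC[CH:3]=[CH2:7])[c:2]1)NC(=S)N2`

How much does it cost to join C2 to C3 in this step: `O=C1CCCC2=C1[C@H](c1c(Br)ccc(OC[CH:3]=[CH2:7])[c:2]1)NC(=S)N2>>O=C1CCCC2=C1[C@H](c1c(Br)ccc3[c:2]1[C@@H:3]([CH2:7])CO3)NC(=S)N2`? What happens here is an attack of an aryl radical on an allyl group that closes a five-membered ring. Read the structures with care. C2 is an arene carbon drawn with an open valence, lying between the carbon that carries the allyl ether oxygen and the carbon that carries the fused bicyclic substituent. Bromine stands on the next ring carbon beyond that substituent. C3 is the inner alkene carbon, bonded to the methylene next to the oxygen, and C7 is the terminal alkene carbon. C3-C2 is the new bond, and C7-C3 turns into a single bond. Nothing is drawn as breaking.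

What has to be known? How close do C3 and C2 come at the saddle point, and how does C7-C3 there compare with the two sides? Take the alkene in the reactant, which has C7-C3 measuring 1.32 Å in the path's first minimum. The saddle point shows C3-C2 measuring 2.28 Å at the saddle and C7-C3 measuring 1.35 Å in the transition state. The product has C3-C2 measuring 1.53 Å in the path's last minimum and C7-C3 measuring 1.48 Å at the product end of the path.

What remains open is the price. For energies, values are gas-phase electronic energy, measured from the starting minimum. A neural network potential named OrbMol v2 supplied the energies and coordinates. How high is the climb to that saddle point? The calculation arrives at a barrier that comes to 4.1 kcal/mol. And what is the balance of the whole step? The step closes with a -29.7 kcal/mol reaction energy between the path's two minima. A single initial conformer stands behind the barrier. The potential was built to copy ωB97M-V with def2-TZVPD.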